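`C[C@:2]1([CH:1]=O)[NH:8][CH2:6]1`

Notes to self on this ring opening. C2 carries a methyl group and a formyl group whose carbon is C1, and C2 also sits in a three-membered ring with N8 and C6. N8 bears one hydrogen and C6 is a methylene carbon. So every reacting atom is on or right next to that ring.

The reaction as drawn: `C[C@:2]1([CH:1]=O)[NH:8][CH2:6]1>>C[C:2]([NH:8][CH+:1][O-])=[CH2:6]`

Reading across the arrow: N8-C1 forms, C6-N8 breaks, C2-C1 breaks, C2-C6 rises to a double bond, and the bond from C1 to its oxygen drops to a single bond as drawn. On the right side C1 carries a formal plus charge and its oxygen a formal minus charge, and N8 keeps its hydrogen.

From the structures, the forecaster reasoned that the lone pair on N8 would reach toward an electrophilic C1. It pictured a bridged arrangement in which C2-C1 would let go afterwards. It thought the methyl group on C2 should steady the positive character developing there. It concluded that N8-C1 would change before C2-C1. The forecaster reasoned that C1 would have to pivot and bond while the ring bonds reorganised. It judged that a product lying downhill would keep the barrier from being extreme. The transition state should sit roughly midway, with the ring loosened and the migration incomplete. The forecaster reasoned that ring loosening would come before the formyl transfer, so the path should run in two stages through a single transition state.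

Now the calculation. The level is B3LYP-D3(BJ)/def2-SVP in the gas phase and the energies are given in electronic energy, unless something else is named; a barrier is counted from the minimum at the reactant end of the path. By bond order is meant the Wiberg bond order in the IAO basis.

The three bonds to watch are N8-C1, C6-N8 and C2-C1, and at 1% of the stretch of the path in which the bonds change the electronic energy at B3LYP-D3(BJ)/def2-SVP in the gas phase is 22.4 kcal/mol above the minimum at the reactant end of the path, with N8-C1 at 2.19 Å (bond order 0.10), C6-N8 at 1.68 Å (0.93), C2-C1 at 1.49 Å (0.97).

Where does the transition state lie? The transition state lies at 35% of the stretch of the path in which the bonds change.

Same three bonds at the saddle point: at 35% of the stretch of the path in which the bonds change the electronic energy at B3LYP-D3(BJ)/def2-SVP in the gas phase is 75.3 kcal/mol above the minimum at the reactant end of the path, with N8-C1 at 1.71 Å (bond order 0.60), C6-N8 at 2.15 Å (0.48), C2-C1 at 1.55 Å (0.81).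

How high is that saddle point? A second level gives a 77.3 kcal/mol barrier in electronic energy above the minimum at the reactant end of the path at ωB97M-V/def2-TZVP//B3LYP-D3(BJ)/def2-SVP in the gas phase. The path itself has a 75.3 kcal/mol barrier in electronic energy above the minimum at the reactant end of the path at B3LYP-D3(BJ)/def2-SVP in the gas phase. The blind forecast of 38.0 kcal/mol for the barrier in electronic energy above the minimum at the reactant end of the path at B3LYP-D3(BJ)/def2-SVP in the gas phase came out 37.3 kcal/mol too low.

The blind forecast that the transition state would be central holds: judged by how far the bond changes have come at the transition state, 41% on average (under 40% early, over 60% late), the transition state is central; the per cent of the stretch says where it lies on the way, which is another measure.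

Do the bonds change together or one after the other? N8-C1 reaches half of its change at 36% of the stretch of the path in which the bonds change, C6-N8 reaches half of its change at 33% of that stretch, and C2-C1 reaches half of its change at 49% of that stretch. At the saddle point, C2-C1 gets compared with each of the other two bonds: at the transition state, C2-C1 is less advanced than N8-C1, and at the transition state, C2-C1 is less advanced than C6-N8. As for the sequence, the blind forecast that N8-C1 would change before C2-C1 along the path has the numbers leaning for it: they put N8-C1 ahead, though not by enough on every measure for a firm call. The shape of the path: the forecast that the path would run in two stages does not hold: along the path the bonds change in one stage.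

The point at 35% of the stretch of the path in which the bonds change is not the path's end: its energy stands 103.5 kcal/mol above the minimum at the product end of the path. The whole step comes to a -28.2 kcal/mol reaction energy in electronic energy between the minima at the two ends of the path at B3LYP-D3(BJ)/def2-SVP in the gas phase.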